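Question: which bonds have to be made and broken in `C[N-:2][N+:6]#[C:4]C(F)(F)F.CC[C:5]#[CH:3]>>CC[c:5]1[n:2](C)[n:6][c:4](C(F)(F)F)[cH:3]1`, and what stands at the reacting atoms on each side?

The step drawn here, read from left to right, is a 1,3-dipolar cycloaddition of a nitrile imine to an alkyne.

C4-C3 and N2-C5 have to be made, and both are new on the product side. As drawn, no bond between two atoms is lost outright. The triple bond C4-N6 of one reactant and the triple bond C3-C5 of the other each appear as a double bond in the product. The reactant `C[N-:2][N+:6]#[C:4]C(F)(F)F` is an open chain of N2, N6 and C4, with a formal negative charge on N2 and a formal positive charge on N6. N2 carries a methyl group, and C4 carries a trifluoromethyl group. The reactant `[CH:3]#[C:5]CC` is a terminal alkyne of four carbons: C5 carries an ethyl group, and C3 carries a hydrogen. The product `CC[c:5]1[cH:3][c:4](C(F)(F)F)[n:6][n:2]1C` is one neutral molecule, a pyrazole, with a ring of five atoms in which N2 and N6 are adjacent and no formal charge remains. The drawing pairs the ends of the two reactants in one particular way: the ethyl-bearing C5 is joined to the methyl-bearing N2, and the hydrogen-bearing C3 is joined to C4, the carbon with the trifluoromethyl group.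

Throughout this class two molecules become one; a reaction energy here is the product side's energy less the reactant side's, taken between the separate, relaxed molecules of the two sides; the geometries, the harmonic frequencies and the energies all come from one level, B3LYP-D3(BJ)/def2-SVP in the gas phase. The correction of this step is +5.7 kcal/mol: its reaction energy is -117.1 kcal/mol in electronic energy and -111.4 kcal/mol with zero-point energy. Every vibration keeps some energy even at absolute zero, its zero-point energy; one molecule made from two has more vibrations than the two had together. Leaving the class aside and counting all 22,029 computed steps in which two molecules become one, none larger than 28 non-hydrogen atoms, the corrections have their median at +4.5 kcal/mol; +3.4 kcal/mol to +5.6 kcal/mol holds four in five; so a step of no known class is estimated by its electronic reaction energy plus 4.5 kcal/mol, with 1.1 kcal/mol as the margin. That margin comes from the classes counted, most of them cycloadditions, and holds less often outside them. In this one class 384 steps are counted: median correction +5.8 kcal/mol, four fifths of them between +5.3 kcal/mol and +7.0 kcal/mol; this step's own correction lies inside that range. To estimate the reaction energy with zero-point energy of a further step of this class, add 5.8 kcal/mol to its electronic reaction energy and allow 1.2 kcal/mol, that range's farthest reach from its median; such a margin covers the correction alone and says nothing of how accurate either reaction energy is. Here the rule by the count of molecules yields -112.6 kcal/mol and the calculation -111.4 kcal/mol: a gap of 1.2 kcal/mol, outside that rule's margin of 1.1 kcal/mol. With the class known, -117.1 kcal/mol plus 5.8 kcal/mol comes to -111.3 kcal/mol, which leaves 0.1 kcal/mol to the computed -111.4 kcal/mol, inside the class's margin of 1.2 kcal/mol; the nearer estimate is the class's.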